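`[cH:9]1c(c([c:1]([O:4]C)[c:5](-[c:10]2[c:2](ccc[cH:6]2)[OH:8])[c:12]1[OH:11])O)-c1ccccc1`

A: How high is the barrier to turning one ring against the other about C5-C10?

B: Take the drawing first: `[cH:9]1c(c([c:1]([O:4]C)[c:5](-[c:10]2[c:2](ccc[cH:6]2)[OH:8])[c:12]1[OH:11])O)-c1ccccc1`. The neural network potential OrbMol v2 produced both energies and geometries.

A: I read a central benzene ring, joined from C5 to a phenol ring at C10. The central ring also carries a phenyl group, a further hydroxy group and a ring hydrogen on C9.

B: The phenyl group sits opposite C5 across the central ring, away from the moving part. No bond forms or breaks: this is the passage of two joined aromatic rings through one plane.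

A: The drawing still leaves the shape of that motion open. Which groups flank the bond?

B: Around C5-C10, C1 bears a methoxy group, C12 bears a hydroxy group, C2 bears a hydroxy group and C6 bears a hydrogen.

A: Which edges meet on the way over, and how do the rings stand there?

B: At the top of the barrier C1 faces C6 and C12 faces C2. At the top of the barrier the twist of one ring against the other comes to 2°; it is about 55° in the starting form and about 60° in the final form. At the top of the barrier the torsion C1-C5-C10-C2 comes to -177°.

A: How tight do those edges get?

B: Where C1 passes C6, O4···H6 closes to 1.90 Å at the top of the barrier. On the edge where C12 faces C2, the closest contact at the top of the barrier is H11···O8 at 1.57 Å.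

A: Does the bond between the rings stretch?

B: In the starting form C5-C10 is 1.49 Å, at the top of the barrier 1.52 Å, in the final form 1.49 Å.

A: Does anything else move along with the rings?

B: The group joined through C12-O11 turns as well.

A: Back to my first question, then. What are the energies?

B: Gas-phase electronic energy is meant, measured from the starting minimum. The turn costs a climb of 19.1 kcal/mol to the saddle point. The barrier rests on one starting conformer.

A: And where does the turn end?

B: The end lies 4.1 kcal/mol above the start. The final form then faces a return barrier of 15.0 kcal/mol.

A: What stands behind these figures?

B: The potential imitates ωB97M-V/def2-TZVPD.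

A: Was every route over the top covered?

B: A second flat form, C1 beside C2, was left out.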